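At the reactant end of the path stand two separate molecules, and the step as drawn joins them: `c1ccc([C:4]#[N+:5][CH2-:7])cc1.C/[CH:2]=[CH:6]\OC(F)(F)F>>C[C@H:2]1[C:4](c2ccccc2)=[N:5][CH2:7][C@H:6]1OC(F)(F)F`.

The step drawn here, read from left to right, is a 1,3-dipolar cycloaddition of a nitrile ylide to an alkene.

Take the molecule with the phenyl group. That group stands on C4, and a triple bond joins C4 to N5. N5 bears a formal positive charge. N5 is also bonded to C7, a methylene end with a formal negative charge. The other molecule is an alkene. A double bond joins C2 and C6; C2 carries a methyl group, and C6 carries an oxygen that bears the trifluoromethyl group.

Now read the product. It is drawn with a five-membered ring, made of four carbons and one nitrogen. Going round that ring, the atoms are C2, C4, N5, C7 and C6. C4-C2 forms, and it places the carbon with the phenyl group next to the carbon with the methyl group. C7-C6 forms, and it places the methylene carbon next to the carbon with the oxygen. C2-C6 drops to a single bond. The triple bond on C4 is drawn as a carbon-nitrogen double bond in the product, and N5 and C7 bear no formal charge there. The phenyl group, the methyl group and the oxygen stay on the carbons that carried them, and C2 and C6 are drawn as stereocentres.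

The setting, unless another is named: electronic energy, B3LYP-D3(BJ)/def2-SVP, the gas phase, with a barrier measured from the complex of the two partners. By bond order is meant the Wiberg bond order in the IAO basis.

Look at the two pairs of atoms where the new bonds are to form: C4 with C2, and C7 with C6. The calculation finds that 26% into the stretch of the path in which the bonds change, the electronic energy at B3LYP-D3(BJ)/def2-SVP in the gas phase stands at 11.0 kcal/mol above the complex of the two partners; C4-C2 is 2.54 Å long (bond order 0.12), C7-C6 is 2.69 Å long (0.11).

Where does the transition state lie? The transition state lies at 42% of the stretch of the path in which the bonds change.

How high is the pass over which the two molecules must go? The climb comes out as a barrier of 12.8 kcal/mol in electronic energy above the complex of the two partners at B3LYP-D3(BJ)/def2-SVP in the gas phase. Beside it stands a barrier of 13.5 kcal/mol in electronic energy above the complex of the two partners at ωB97M-V/def2-TZVP//B3LYP-D3(BJ)/def2-SVP in the gas phase.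

How far have the bond changes come at the transition state? Judged by how far the bond changes have come at the transition state, 25% on average (under 40% early, over 60% late), the transition state is early; the per cent of the stretch says where it lies on the way, which is another measure.

Beyond the transition state, the same two pairs of atoms are the ones to read again, C4 with C2 and C7 with C6. On the computed path, 74% into the stretch of the path in which the bonds change, the electronic energy at B3LYP-D3(BJ)/def2-SVP in the gas phase stands at 9.3 kcal/mol below the complex of the two partners; C4-C2 is 2.05 Å long (bond order 0.72), C7-C6 is 1.96 Å long (0.76).

In the calculation, from the point at 74% of that stretch the energy has 52.9 kcal/mol yet to fall to the minimum at the product end of the path. The step as a whole has a reaction energy that comes to -62.2 kcal/mol in electronic energy between the minima at the two ends of the path at B3LYP-D3(BJ)/def2-SVP in the gas phase. With the geometries unchanged, a better level, ωB97M-V/def2-TZVP, gives this step a reaction energy of -71.3 kcal/mol.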